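Which bonds have to be made and broken, named by their atom labels, in `CC[S+:1]([CH2:4][CH3:2])[CH-:9]c1ccccc1F>>[CH2:2]=[CH2:4].CC[S:1][CH2:9]c1ccccc1F`?

The step drawn here, read from left to right, is an alpha',beta elimination of a free sulfonium ylide over five centres, the ylide carbon taking the beta hydrogen, giving an alkene and a sulfide.

On the product side H2-C9 is a new bond, joining the hydrogen H2 to the former ylide carbon. H2-C2 is lost, and C4-S1 is lost as well. C2-C4, a single bond on the left, rises to a double bond on the right.

What is the molecule on the left? It is one neutral species bearing two formal charges: S1 carries the plus charge and its neighbour C9 the minus charge. One of the ethyl groups on S1 is the reacting one. Its methylene carbon C4 is bonded to S1, and its methyl carbon C2 carries H2. C9 bears one hydrogen of its own and an ortho-fluorophenyl ring.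

What stands on the right? There are two molecules. C2 and C4 make up ethene, with both carbons now methylene ends. The other product is a neutral sulfide, with no formal charge on S1 or C9. C9 has become a benzylic methylene carbon, carrying the former H2 beside its own hydrogen, and S1 now has two bonds in place of three.

The geometries, the harmonic frequencies and the energies all come from one level, B3LYP-D3(BJ)/def2-SVP in the gas phase; the two reaction energies told here are taken between the separate, relaxed molecules of the two sides, as the product side's energy less the reactant side's; throughout this class one molecule becomes two; 298.15 K, every species an ideal gas at 1 atm; the entropy term means minus the temperature times the entropy of the product side less that of the reactant side, so lost entropy shows as a plus.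

In electronic energy the reaction energy is -21.3 kcal/mol, in free energy -32.6 kcal/mol: this step's correction comes to -11.3 kcal/mol.

By itself the entropy term is -10.2 kcal/mol: each of the two products has translation and rotation of its own, where the one reactant had a single share; zero-point energy and thermal enthalpy account for the other -1.1 kcal/mol of the correction.

Taking every class together, over 8,900 computed steps in which one molecule becomes two, none larger than 27 non-hydrogen atoms, the median of the corrections is -15.2 kcal/mol and four in five fall between -17.1 kcal/mol and -13.4 kcal/mol; without a class to go by, the rule by the count of molecules gives the estimate: the electronic reaction energy less 15.2 kcal/mol, with a margin of 1.9 kcal/mol. The margin is too narrow for some kinds of splitting, though, which take off about 18 kcal/mol.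

Within the class, over 62 counted steps, the correction has its median at -13.0 kcal/mol; -13.9 kcal/mol to -12.0 kcal/mol holds four of five; this step lies over that range.

The class's own rule puts the reaction energy in free energy of a further step of the class at its electronic reaction energy less 13.0 kcal/mol, margin 1.0 kcal/mol (that range's widest reach from the median: at least four in five of the counted corrections are inside that margin); both margins are on the correction between the two kinds of energy, neither on the level's own error.

The rule by the count of molecules, worked on this step, gives -36.5 kcal/mol where the calculation has -32.6 kcal/mol: 3.9 kcal/mol apart, outside that rule's margin of 1.9 kcal/mol.

The class's rule yields -21.3 kcal/mol less 13.0 kcal/mol, that is -34.3 kcal/mol, and leaves 1.7 kcal/mol to the computed -32.6 kcal/mol: outside the class's margin of 1.0 kcal/mol; the nearer estimate is the class's.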